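In `CC[C:8](=[O:6])/[C:4](c1cccnc1)=[C:7](/C)[O:2][SiH3:1]>>CC/[C:8]([O:6][SiH3:1])=[C:4](\c1cccnc1)[C:7](C)=[O:2]` one bond has to be made, O6-Si1, and one has to be broken, O2-Si1. As drawn, from left to right, this step is a 1,5-shift of a silyl group between the two oxygens of a silyl enol ether of a 1,3-dicarbonyl compound. Start with the reactant, whose carbon chain runs C8, C4, C7. C8 is a ketone carbon: it carries an ethyl group and a double bond to O6. C4, in the middle, has no hydrogen on it; it carries a pyridine ring, attached through a ring carbon meta to the ring nitrogen, and a double bond to C7. C7 carries a methyl group and O2. O2 carries the silyl group, a silicon with three hydrogens on it. The two oxygens are the ends of the five-atom chain O2, C7, C4, C8, O6, and Si1 sits on O2 in the reactant and on O6 in the product. The ethyl group, the methyl group and the pyridine ring keep their bonds as drawn, so all the bond changes lie in that chain and at silicon. Shifting the silyl group means redrawing the chain. C7-O2 rises to a double bond, so C7 is now a ketone carbon bearing the methyl group. C4-C7 drops to a single bond. C8-C4 rises to a double bond, and O6-C8 drops to a single bond, so the new enol ether carbon C8 bears the ethyl group and the silylated O6. Counted from the reactant at its lowest located minimum: electronic energies, gas phase, geometries from B3LYP-D3(BJ)/def2-SVP throughout. This step's barrier reads 5.3 kcal/mol at B3LYP/def2-SVP and 4.8 kcal/mol at B3LYP-D3(BJ)/def2-SVP, a move by -0.5 kcal/mol. That move has a median of -0.3 kcal/mol in its class (96 steps computed alike) and runs from -0.8 kcal/mol to +0.4 kcal/mol in eight of ten: this step lies inside that span. Between B3LYP/def2-SVP and B3LYP-D3(BJ)/def2-SVP the class's median move is small, -0.3 kcal/mol: on a next step of this class computed alike it is the allowance that counts: 0.7 kcal/mol around the barrier at B3LYP/def2-SVP with the median added, as in eight of ten or more of these steps. This step's own sum, 5.0 kcal/mol, misses its barrier at B3LYP-D3(BJ)/def2-SVP by 0.2 kcal/mol: within the allowance; taken as it is, the barrier at B3LYP/def2-SVP misses that at B3LYP-D3(BJ)/def2-SVP by 0.5 kcal/mol; this step is one of the 96 steps counted.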